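How high is the barrier of this step, when one saddle point seems to carry several different numbers?

Begin with the drawing: `C[C:5](C)=[C:6]=O.CC(Cl)=[C:8]=[O:4]>>C/C(Cl)=[C:8]1\[C:5](C)(C)[C:6](=O)[O:4]1`. C5 carries two methyl groups and is doubly bonded to C6, which bears its own oxygen. C8 is doubly bonded to O4 and to a carbon bearing a methyl group and a chlorine. In the product, C5-C8 and C6-O4 form, while C5-C6 and C8-O4 each drop to a single bond. The ring drawn in the product holds four atoms: C8, C5, C6 and O4.

As drawn, from left to right, this step is a [2+2] cycloaddition of two ketenes to a 4-alkylidene beta-lactone (the diketene type).

From the structures alone, the forecaster reasoned that the two methyl groups would push electron density onto C5. It reasoned that the chlorine would lower the accepting orbital at C8. The forecaster expected that match to offset the cost of the quaternary carbon formed at C5. For the end of the step, the forecaster reasoned that trading pi bonds for two sigma bonds would release much energy, and that the four-membered ring and the quaternary carbon would pay some of it back.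

Now we need a common footing. What follows is electronic energy at ωB97M-V/def2-TZVP on geometries from B3LYP-D3(BJ)/def2-SVP in the gas phase wherever nothing else is named, with each barrier counted from the separated molecules. The starting figure is a barrier in electronic energy above the separated molecules at ωB97M-V/def2-TZVP//B3LYP-D3(BJ)/def2-SVP in the gas phase that comes to 17.4 kcal/mol. On the height of this climb, the blind forecast of 24.0 kcal/mol for the barrier in electronic energy above the separated molecules at ωB97M-V/def2-TZVP//B3LYP-D3(BJ)/def2-SVP in the gas phase was 6.6 kcal/mol too high.

Let us walk through the kinds of energy one at a time. Next comes a barrier in electronic energy with zero-point energy above the separated molecules at ωB97M-V/def2-TZVP//B3LYP-D3(BJ)/def2-SVP in the gas phase that comes to 18.6 kcal/mol. After that stands a barrier in enthalpy above the separated molecules at ωB97M-V/def2-TZVP//B3LYP-D3(BJ)/def2-SVP in the gas phase that comes to 17.9 kcal/mol.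

The free energy of activation is the difference in free energy between the transition state and its starting point, the quantity that enters the rate of the step. Here the calculation arrives at a barrier in free energy (harmonic, 1 atm) above the separated molecules at ωB97M-V/def2-TZVP//B3LYP-D3(BJ)/def2-SVP in the gas phase that comes to 31.3 kcal/mol.

Two further choices remain: how the low modes are treated, and which standard state applies. Changing the first gives a barrier in free energy (low modes after Grimme, 1 atm) above the separated molecules at ωB97M-V/def2-TZVP//B3LYP-D3(BJ)/def2-SVP in the gas phase that comes to 32.0 kcal/mol. Changing the second gives a barrier in free energy (harmonic, 1 M) above the separated molecules at ωB97M-V/def2-TZVP//B3LYP-D3(BJ)/def2-SVP in the gas phase that comes to 29.5 kcal/mol. Changing both gives a barrier in free energy (low modes after Grimme, 1 M) above the separated molecules at ωB97M-V/def2-TZVP//B3LYP-D3(BJ)/def2-SVP in the gas phase that comes to 30.1 kcal/mol.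

So far every barrier has started from the separated molecules. The count has a second possible starting point. The same saddle point then shows a barrier in electronic energy above the complex of the two partners at ωB97M-V/def2-TZVP//B3LYP-D3(BJ)/def2-SVP in the gas phase that comes to 21.9 kcal/mol. Beside it stands a barrier in free energy (harmonic, 1 atm) above the complex of the two partners at ωB97M-V/def2-TZVP//B3LYP-D3(BJ)/def2-SVP in the gas phase that comes to 26.0 kcal/mol.

The gap between the two zeros has a number of its own. Counted from the complex of the two partners the barrier in electronic energy at B3LYP-D3(BJ)/def2-SVP in the gas phase is 6.9 kcal/mol higher than counted from the separated molecules. One caution: in a basis of this size each partner borrows the other's basis functions once the two are close, which lowers the complex and the transition state by a few kcal/mol against the separated molecules (basis-set superposition).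

Now to where the step leads. The path ends with a reaction energy in electronic energy between the minima at the two ends of the path at ωB97M-V/def2-TZVP//B3LYP-D3(BJ)/def2-SVP in the gas phase that comes to -35.9 kcal/mol. Alongside it comes a reaction energy in electronic energy between the minima at the two ends of the path at B3LYP-D3(BJ)/def2-SVP in the gas phase that comes to -31.7 kcal/mol. A third figure is a reaction energy in electronic energy between the separate, relaxed molecules of the two sides at ωB97M-V/def2-TZVP//B3LYP-D3(BJ)/def2-SVP in the gas phase that comes to -40.4 kcal/mol. The blind forecast of -26.0 kcal/mol for the reaction energy in electronic energy between the separate, relaxed molecules of the two sides at ωB97M-V/def2-TZVP//B3LYP-D3(BJ)/def2-SVP in the gas phase was 14.4 kcal/mol too high.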